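Let us start with what is drawn: `N#Cc1cccc[c:2]1-[c:4]1[n:1][o:8][c:3](=O)[o:5]1>>N#Cc1cccc[c:2]1[N:1]=[C:4]=[O:5].O=[C:3]=[O:8]`. C2 is a carbon of the benzene ring, and the cyano group stands on the ring carbon next to it. C2 carries C4, which belongs to a five-membered ring of C4, N1, O8, C3 and O5, and C3 also bears a carbonyl oxygen. On the right of the arrow, N1 stands on C2, C4 sits between N1 and O5, and C3 leaves with O8. So C2-N1 forms, while C2-C4, N1-O8 and C3-O5 break. C4-O5 rises to a double bond, and O8-C3 rises to a double bond.

As drawn, from left to right, this step is a loss of carbon dioxide from a dioxazolone to an isocyanate (the Lossen type).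

How high is the saddle point for this step, and how far does that number differ from level to level? The saddle point and the minima on both sides are optimised at B3LYP-D3(BJ)/def2-SVP, and every other level is a single point on those geometries. The level is B3LYP-D3(BJ)/def2-SVP in the gas phase, the energies are given in electronic energy and a barrier is counted from the reactant at its lowest located minimum, unless something else is named.

We begin with a 40.4 kcal/mol barrier at B3LYP-D3(BJ)/def2-SVP in the gas phase, in electronic energy, above the reactant at its lowest located minimum. Next on the board goes a 40.6 kcal/mol barrier at B3LYP/def2-SVP//B3LYP-D3(BJ)/def2-SVP in the gas phase, in electronic energy, above the reactant at its lowest located minimum. With another basis set we have a 39.4 kcal/mol barrier at B3LYP-D3(BJ)/6-31G(d)//B3LYP-D3(BJ)/def2-SVP in the gas phase, in electronic energy, above the reactant at its lowest located minimum. Turning to the next name on our list, the calculation gives a 47.9 kcal/mol barrier at PBE0-D3(BJ)/def2-SVP//B3LYP-D3(BJ)/def2-SVP in the gas phase, in electronic energy, above the reactant at its lowest located minimum. The same name with its other basis set carries a 44.9 kcal/mol barrier at PBE0-D3(BJ)/def2-TZVP//B3LYP-D3(BJ)/def2-SVP in the gas phase, in electronic energy, above the reactant at its lowest located minimum. The last name on our list brings a 47.0 kcal/mol barrier at ωB97X-D/def2-SVP//B3LYP-D3(BJ)/def2-SVP in the gas phase, in electronic energy, above the reactant at its lowest located minimum.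

What about the two ends of the step? We write the same levels in the same order, starting with a reaction energy of -46.2 kcal/mol at B3LYP-D3(BJ)/def2-SVP in the gas phase, in electronic energy, between the separate, relaxed molecules of the two sides. Beside it stands a reaction energy of -49.6 kcal/mol at B3LYP/def2-SVP//B3LYP-D3(BJ)/def2-SVP in the gas phase, in electronic energy, between the separate, relaxed molecules of the two sides. Then we have a reaction energy of -41.1 kcal/mol at B3LYP-D3(BJ)/6-31G(d)//B3LYP-D3(BJ)/def2-SVP in the gas phase, in electronic energy, between the separate, relaxed molecules of the two sides. The next line holds a reaction energy of -41.0 kcal/mol at PBE0-D3(BJ)/def2-SVP//B3LYP-D3(BJ)/def2-SVP in the gas phase, in electronic energy, between the separate, relaxed molecules of the two sides. Under it comes a reaction energy of -42.0 kcal/mol at PBE0-D3(BJ)/def2-TZVP//B3LYP-D3(BJ)/def2-SVP in the gas phase, in electronic energy, between the separate, relaxed molecules of the two sides. Our last entry is a reaction energy of -45.1 kcal/mol at ωB97X-D/def2-SVP//B3LYP-D3(BJ)/def2-SVP in the gas phase, in electronic energy, between the separate, relaxed molecules of the two sides.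

Now we set each barrier beside the one at the geometry's own level. We take the dispersion term to start with: at B3LYP-D3(BJ)/def2-SVP, in electronic energy, the D3(BJ) dispersion term moves the barrier, counted from the reactant at its lowest located minimum, by 0.2 kcal/mol: the two values count as about the same. For the basis set, from B3LYP-D3(BJ)/def2-SVP to B3LYP-D3(BJ)/6-31G(d)//B3LYP-D3(BJ)/def2-SVP the barrier, counted from the reactant at its lowest located minimum, moves by 1.0 kcal/mol: the two values count as about the same; both barriers are in electronic energy in the gas phase. Then, for the next name, from B3LYP-D3(BJ)/def2-SVP to PBE0-D3(BJ)/def2-SVP//B3LYP-D3(BJ)/def2-SVP the barrier, counted from the reactant at its lowest located minimum, rises by 7.5 kcal/mol; both barriers are in electronic energy in the gas phase. With its other basis set, from B3LYP-D3(BJ)/def2-SVP to PBE0-D3(BJ)/def2-TZVP//B3LYP-D3(BJ)/def2-SVP the barrier, counted from the reactant at its lowest located minimum, rises by 4.5 kcal/mol; both barriers are in electronic energy in the gas phase. And for the last name on the board, from B3LYP-D3(BJ)/def2-SVP to ωB97X-D/def2-SVP//B3LYP-D3(BJ)/def2-SVP the barrier, counted from the reactant at its lowest located minimum, rises by 6.6 kcal/mol; both barriers are in electronic energy in the gas phase.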